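In the aldehyde `C[CH:2]=O`, C2 carries a methyl group, a doubly bonded oxygen and H2. In the enol `C[C:8](C)=[C:1](C)O`, C1 carries a methyl group and a hydroxyl group, and its double bond runs to C8, which bears two methyl groups. The reaction as drawn is `C[CH:2]=O.C[C:1](O)=[C:8](C)C>>C[C:2](=O)[C:1](C)(O)[CH:8](C)C`. Reading across the arrow, H2 moves from C2 to C8. C2-H2 breaks, C8-H2 forms, C1-C2 forms, and C1-C8 drops to a single bond. In the drawn product, C1 keeps its methyl and hydroxyl groups and is bonded to both C2 and C8, while C8 holds the former H2 and its two methyl groups. The hydroxyl oxygen stays on C1 and the carbonyl oxygen stays on C2. At the transition state the reacting atoms form a ring of four atoms.

From these structures alone, one would expect a hard step. The forecaster thought the four-centre arrangement would be tight. It reasoned that the hydrogen on C2 would be hydridic and that C8 would be the electron-rich end of the enol. The forecaster argued that sending H2 to C8 would put electron-rich on electron-rich. It reasoned that the hydroxyl group would give the new carbon-carbon bond no real push. The forecaster concluded that the barrier would be of the kind found for thermally disfavoured four-centre hydrogen transfers. The forecaster expected C2-H2 to change ahead of C8-H2, since the light hydrogen would move with less nuclear reorganisation than the heavy carbon framework. The forecaster judged that the transition state would be central, since the overall exchange of bonds would be roughly thermoneutral. It expected one concerted, asynchronous stage with no intermediate.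

The path itself can now be followed. Throughout, energies are given in electronic energy at B3LYP-D3(BJ)/def2-SVP in the gas phase, unless something else is named, and a barrier is counted from the complex of the two partners. For the bonds, the bond orders are of Wiberg's kind, in the IAO basis. Three distances deserve attention along the way: the contact of H2 with C8, the contact of C1 with C2, and the link between C2 and H2. 2% into the stretch of the path in which the bonds change, the electronic energy at B3LYP-D3(BJ)/def2-SVP in the gas phase stands at 14.5 kcal/mol above the complex of the two partners; C8-H2 is 2.25 Å long (bond order 0.00), C1-C2 is 2.33 Å long (0.13), C2-H2 is 1.12 Å long (0.89).

Where does the transition state lie? The transition state comes at 59% of the stretch of the path in which the bonds change. How do the three distances stand at that point? 59% into the stretch of the path in which the bonds change, the electronic energy at B3LYP-D3(BJ)/def2-SVP in the gas phase stands at 46.8 kcal/mol above the complex of the two partners; C8-H2 is 1.67 Å long (bond order 0.22), C1-C2 is 1.69 Å long (0.71), C2-H2 is 1.22 Å long (0.65). The climb to this saddle point comes out as a barrier of 46.8 kcal/mol in electronic energy above the complex of the two partners at B3LYP-D3(BJ)/def2-SVP in the gas phase. Beside it stands a barrier of 46.2 kcal/mol in electronic energy above the complex of the two partners at ωB97M-V/def2-TZVP//B3LYP-D3(BJ)/def2-SVP in the gas phase. For the height of the climb, the blind forecast of 48.0 kcal/mol for the barrier in electronic energy above the complex of the two partners at B3LYP-D3(BJ)/def2-SVP in the gas phase came out 1.2 kcal/mol too high, which counts as a hit. The blind forecast that the transition state would be central holds: judged by how far the bond changes have come, the transition state is central.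

Do the bonds change together or one after the other? Along the path C1-C2 changes before C8-H2, and along the path C2-H2 lags behind C1-C2. C1-C2 is half changed at 42% of the stretch of the path in which the bonds change, C2-H2 is half changed at 68% of that stretch, and C8-H2 is half changed at 70% of that stretch. On the sequence of the two bonds at H2, the blind forecast that C2-H2 would change before C8-H2 along the path stays open: the calculation does not settle it.

Then the eye moves on to where H2 stands between C2 and C8, and to the new link between C1 and C2. 98% into the stretch of the path in which the bonds change, the electronic energy at B3LYP-D3(BJ)/def2-SVP in the gas phase stands at 9.0 kcal/mol above the complex of the two partners; C8-H2 is 1.11 Å long (bond order 0.86), C1-C2 is 1.53 Å long (0.92), C2-H2 is 1.82 Å long (0.06). At 98% of that stretch the path is not yet at its end: the energy there lies 28.0 kcal/mol above the minimum at the product end of the path. The calculation gives a -19.0 kcal/mol reaction energy in electronic energy between the minima at the two ends of the path at B3LYP-D3(BJ)/def2-SVP in the gas phase. At this level, the step is more downhill than the roughly thermoneutral exchange that the forecaster expected. The blind forecast that the path would run in one stage holds: the path runs in one stage.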